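What exactly is "the barrier" of this step, and how high is it?

Let us start from the drawing, and you will soon see that one saddle point can carry several numbers: `O=[N+]([O-])/[CH:8]=[CH:6]/[CH:7]=[CH2:3].c1cc(C[CH:9]=[O:5])ccn1>>O=[N+]([O-])[C@@H:8]1[CH:6]=[CH:7][CH2:3][O:5][C@H:9]1Cc1ccncc1`. The nitro group sits on C8, at one end of the chain C8, C6, C7, C3, and C3 at the other end is a bare methylene end. C9 is the aldehyde carbon, doubly bonded to O5, and it carries a methylene group joined to the pyridine ring. C8-C9 forms and C3-O5 forms. C9-O5 drops to a single bond, C8-C6 and C7-C3 drop to single bonds, and C6-C7 rises to a double bond. The product holds a six-membered ring with one oxygen in it.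

As drawn, from left to right, this step is a hetero-Diels-Alder reaction of a diene with a heterodienophile.

Imagine a forecaster with only these structures. The forecaster thought an aldehyde of this kind a poor partner. It reasoned that an uncatalysed gas-phase step must pay for charge separation at the transition state. It expected a barrier raised by that cost. For the whole step, the forecaster reasoned that turning a carbon-carbon pi bond and a carbonyl pi bond into two sigma bonds should pay, and that the lost conjugation of the diene should trim the gain.

Every number needs its convention: the level is ωB97M-V/def2-TZVP//B3LYP-D3(BJ)/def2-SVP in the gas phase, the energies are given in electronic energy and a barrier is counted from the separated molecules, unless something else is named. For the saddle point, the calculation finds a barrier of 20.7 kcal/mol above the separated molecules, in electronic energy at ωB97M-V/def2-TZVP//B3LYP-D3(BJ)/def2-SVP in the gas phase. The blind forecast of 27.0 kcal/mol for the barrier in electronic energy above the separated molecules at ωB97M-V/def2-TZVP//B3LYP-D3(BJ)/def2-SVP in the gas phase was 6.3 kcal/mol too high.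

Now keep the geometries and change the method: the barrier in electronic energy above the separated molecules in the gas phase, always with the saddle point and the minima on both sides as optimised at B3LYP-D3(BJ)/def2-SVP, comes to 13.9 kcal/mol at B3LYP-D3(BJ)/def2-SVP, 19.4 kcal/mol at B3LYP-D3(BJ)/def2-TZVP, 20.4 kcal/mol at M06-2X/def2-TZVP, 12.4 kcal/mol at PBE0-D3(BJ)/def2-SVP and 20.7 kcal/mol at ωB97M-V/def2-TZVP. Take the shifts one at a time. Set against B3LYP-D3(BJ)/def2-SVP, B3LYP-D3(BJ)/def2-TZVP//B3LYP-D3(BJ)/def2-SVP raises the barrier, counted from the separated molecules, by 5.5 kcal/mol; both barriers are in electronic energy in the gas phase. Likewise, set against B3LYP-D3(BJ)/def2-SVP, M06-2X/def2-TZVP//B3LYP-D3(BJ)/def2-SVP raises the barrier, counted from the separated molecules, by 6.5 kcal/mol; both barriers are in electronic energy in the gas phase. A third case: set against B3LYP-D3(BJ)/def2-SVP, PBE0-D3(BJ)/def2-SVP//B3LYP-D3(BJ)/def2-SVP lowers the barrier, counted from the separated molecules, by 1.5 kcal/mol; both barriers are in electronic energy in the gas phase.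

Last comes the medium. Going from the gas phase to a conductor-like polarizable continuum model of toluene at B3LYP-D3(BJ)/def2-SVP, in electronic energy, raises the barrier, counted from the separated molecules, by 2.3 kcal/mol. Likewise, going from the gas phase to the SMD (solvation model based on density) continuum model of toluene at B3LYP-D3(BJ)/def2-SVP, in electronic energy, raises the barrier, counted from the separated molecules, by 2.7 kcal/mol. The same question goes to the second solvent: going from the gas phase to a conductor-like polarizable continuum model of acetonitrile at B3LYP-D3(BJ)/def2-SVP, in electronic energy, raises the barrier, counted from the separated molecules, by 4.4 kcal/mol, and going from the gas phase to the SMD (solvation model based on density) continuum model of acetonitrile at B3LYP-D3(BJ)/def2-SVP, in electronic energy, raises the barrier, counted from the separated molecules, by 4.0 kcal/mol.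

Where does the step lead? The calculation reports a reaction energy that comes to -23.0 kcal/mol between the minima at the two ends of the path, in electronic energy at ωB97M-V/def2-TZVP//B3LYP-D3(BJ)/def2-SVP in the gas phase. The same path shows a reaction energy that comes to -19.7 kcal/mol between the minima at the two ends of the path, in electronic energy at B3LYP-D3(BJ)/def2-SVP in the gas phase. The step also has a reaction energy that comes to -29.4 kcal/mol between the separate, relaxed molecules of the two sides, in electronic energy at ωB97M-V/def2-TZVP//B3LYP-D3(BJ)/def2-SVP in the gas phase. The blind forecast of -10.0 kcal/mol for the reaction energy in electronic energy between the separate, relaxed molecules of the two sides at ωB97M-V/def2-TZVP//B3LYP-D3(BJ)/def2-SVP in the gas phase was 19.4 kcal/mol too high.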